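The acetyl group in `C[C:5](=O)[O:1]/[CH:8]=[CH:3]\[C:6](C1OCCO1)=[O:2]>>C[C:5](=O)[O:2]/[C:6](C1OCCO1)=[CH:3]\[CH:8]=[O:1]` sits on O1, and O1 sits on C8, an alkene carbon that bears one hydrogen. Its alkene partner C3 also bears one hydrogen. Next to C3 stands the ketone carbon C6, double-bonded to O2. C6 carries a dioxolane ring, attached through the carbon between the ring's two oxygens. The acetyl carbon C5 carries a methyl group and a carbonyl oxygen. The reactant is an open-chain ketone with an acetoxy group on the alkene carbon C8, and three carbons, C8, C3 and C6, lie between O1 and O2. O2-C5 forms and O1-C5 breaks, which carries the acetyl group from O1 across to O2. Along the chain, C3-C8 drops to a single bond, C6-C3 rises to a double bond, O2-C6 drops to a single bond and C8-O1 rises to a double bond. The product is an aldehyde, with C8 bearing O1 as its carbonyl oxygen, and C6 is now an alkene carbon bearing the acetoxy group.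

A card (the numbers of one class's reactions, counted together) of this reaction's class rests on 38 reactions that we have computed ourselves; each is, as drawn, a 1,5-shift of an acyl group between the two oxygens of an enol ester of a 1,3-dicarbonyl compound; all of them start from an enol formate, acetate or other ester formed at the acetyl group of a 1,3-diketone, or an enol acetate formed at the formyl group of a 3-oxoaldehyde; their size: 9 to 13 non-hydrogen atoms in all. The level is ωB97M-V/def2-TZVP//B3LYP-D3(BJ)/def2-SVP in the gas phase, the energies are electronic, and a barrier counts from the minimum at the reactant end of the path. The card's barriers: median 14.3 kcal/mol; eight in ten from 11.6 kcal/mol to 15.7 kcal/mol. Estimating each member by the median of all the others gives a mean absolute error of 1.5 kcal/mol, and 71% of the members come out within two kcal/mol. The card's estimate for this reaction, made without it, comes to 14.3 kcal/mol. This reaction's barrier from the calculation itself is 15.6 kcal/mol. That lies at the upper edge of the span of the card's middle eight tenths, within 0.1 kcal/mol of that end. The estimate is 1.3 kcal/mol too low; this miss is about as large as the card's mean error, 1.5 kcal/mol. At the saddle point, in eight of ten of the card's reactions O2-C5 measures between 1.67 Å and 1.77 Å; the card's estimate is 1.74 Å, the calculated length 1.77 Å; in eight of ten of the card's reactions O1-C5 measures between 1.67 Å and 1.78 Å; the card's estimate is 1.74 Å, the calculated length 1.76 Å.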